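Which bonds must be made and broken in the step `COC(=O)[N-:7]/[N+:2](C)=[N:9]/C.C[CH:6]=[CH2:1]>>COC(=O)[N:7]1[N:2](C)[N:9](C)[CH2:1][C@@H:6]1C`, and what barrier does the calculation give for it?

The step drawn here, read from left to right, is a 1,3-dipolar cycloaddition of an azimine to an alkene.

Two bonds have to be made, N9-C1 and N7-C6. N9-N2 drops to a single bond, and C1-C6 drops to a single bond. One molecule, `C/[N:9]=[N+:2](\C)[N-:7]C(=O)OC`, is a chain of three nitrogen atoms. N7, at one end, carries a formal negative charge and the methoxycarbonyl group. N2, in the middle, carries a formal positive charge and a methyl group, and it is joined to N9 by the double bond. N9, at the other end, carries a methyl group. The other molecule, `[CH2:1]=[CH:6]C`, is propene: C1 is its methylene end, and C6 bears one hydrogen and the methyl group. In the product, `COC(=O)[N:7]1[C@@H:6](C)[CH2:1][N:9](C)[N:2]1C`, the atoms N7, N2, N9, C1 and C6 stand in a saturated ring of five atoms that carries no formal charge. C6 is a stereocentre in this product. The transition state has the endo shape, with methyl as the reference group.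

Every structure stays as optimised in the gas phase; a solvent model changes the energy alone; every barrier is taken from the separated molecules; the level is B3LYP-D3(BJ)/def2-SVP throughout, and the kind of energy is electronic. For this step the calculation gives a barrier of 5.8 kcal/mol in the gas phase and of 10.2 kcal/mol in a conductor-like polarizable continuum model of acetonitrile; that makes a shift of +4.4 kcal/mol. Among the steps counted for the class, 203 in all, the median of the shifts is +4.1 kcal/mol, and +1.7 kcal/mol to +6.3 kcal/mol is the span of eight in ten; this step, itself counted, lies within that span. With a further step of the class in view, the estimate of the barrier in the conductor-like model of acetonitrile is the value in the gas phase plus 4.1 kcal/mol, in most cases within 2.4 kcal/mol, the span's greatest distance from the median; the margin is on the shift alone, not on how true the continuum model is; with 2.4 kcal/mol of margin on 4.1 kcal/mol, eight cases of ten share the sign of the shift, while its size runs from +1.7 kcal/mol to +6.3 kcal/mol. For the step at hand, 5.8 kcal/mol plus 4.1 kcal/mol gives 9.9 kcal/mol, while the conductor-like model of acetonitrile gives 10.2 kcal/mol, so that 0.3 kcal/mol lies between the two, inside the margin; the barrier in the gas phase, left as it is, lies 4.4 kcal/mol from the value computed in the conductor-like model of acetonitrile.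

How often such an estimate holds was counted on some computed cases of the class; for further cases it may hold less often.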